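The question is which bonds change in the step `c1c(-c2oc(c(n2)C[C:4](=O)[O-:2])-c2cocc2)cc(c(Cl)c1)Cl.C([CH2:8][Br:6])=C>>c1(c(cc(cc1)-c1oc(-c2ccoc2)c(n1)C[C:4]([O:2][CH2:8]C=C)=O)Cl)Cl.[Br-:6]`, what its transition state looks like and how high its barrier is.

O2 is a carboxylate oxygen on C4 and bears the negative charge. C4 also carries a doubly bonded oxygen and a methylene group, and that methylene group links it to a five-membered ring holding one nitrogen and one oxygen. C8 is a methylene carbon with Br6 on it and a vinyl group next to it. Between these atoms, O2-C8 forms and C8-Br6 breaks, which leaves bromide and the allyl ester as products.

The drawing shows a displacement of halide from an alkyl halide by a carboxylate.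

The forecaster pictured O2 attacking C8 from the back. It thought the carboxylate would be a moderate nucleophile, with its charge shared over two oxygens. The forecaster expected the vinyl group to lower the barrier by overlap with the forming and breaking bonds. It argued that bromide should be an excellent leaving group and that the step should be clearly exothermic. The forecaster reasoned that such a step should have a somewhat early transition state. It expected C8-Br6 to be stretched only moderately and O2-C8 to remain long.

Now the geometry. The optimised reactant side has C8-Br6 measuring 1.98 Å in the path's first minimum. At the transition state the calculation finds 2.06 Å for O2-C8 and 2.48 Å for C8-Br6 in the transition state, with an angle O2-C8-Br6 of 167° at the saddle point. The product side has an O2-C8 length of 1.45 Å at the end of the path.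

On the forming bond, the blind guess of 2.05 Å for O2-C8 at the transition state is 0.01 Å shorter than the calculated value. The guess of 2.35 Å for C8-Br6 is 0.13 Å shorter than the calculated value.

What do the bond orders say about the same picture? The charges and the Wiberg bond orders were taken from GFN2-xTB. The saddle point carries an O2-C8 bond order of 0.28 at the saddle point and a C8-Br6 bond order of 0.49. Within the carboxylate group, the saddle point has a C4-O2 bond order of 1.38.

That leaves the height of the step. The structures and energies are those of OrbMol v2, a neural network potential. Gas-phase free energy (low modes after Grimme, 298 K, 1 atm) is meant, measured from the complex of the two partners, where nothing else is named. The calculation shows a barrier of 15.2 kcal/mol. The blind forecast of 14.0 kcal/mol for the barrier lies 1.2 kcal/mol under the calculated value. The path began from one starting conformer. The potential was built to copy ωB97M-V/def2-TZVPD.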